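One reacting carbon carries a benzene ring and another carries a sulfur group, as the drawing shows: `O=[N+]([O-])c1cccc([C:3]#[N+:1][S-:7])c1.CS[CH:5]=[CH2:9]>>CS[C@H:5]1[C:3](c2cccc([N+](=O)[O-])c2)=[N:1][S:7][CH2:9]1`. As drawn, from left to right, this step is a 1,3-dipolar cycloaddition of a nitrile sulfide to an alkene.

In the nitrile sulfide, C3 has no hydrogen on it. It bears the benzene ring and is joined by a triple bond to N1, which in turn holds S7. The formal charges stand on these last two atoms: plus on N1 and minus on S7. The benzene ring also carries a nitro group, meta to the ring carbon that bears C3.

The alkene is a vinyl group joined to a methyl sulfide, and C5 and C9 are the two ends of its double bond. C5 bears one hydrogen and the methylthio group, so the sulfur of that group sits directly on a reacting carbon. C9 is a methylene end with two hydrogens and no other group.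

Two bonds form, and the drawing says which atoms meet. C3 joins C5 in a new bond between the carbon with the benzene ring and the carbon with the methylthio group. S7 joins C9 in a new bond between the terminal sulfur and the methylene end. No bond breaks outright: C3-N1 goes from a triple to a double bond, and C5-C9 drops to a single bond.

The product has a new five-membered ring of C3, N1, S7, C9 and C5, with the benzene ring on C3. C5 is now a stereocentre, drawn as one configuration, and the formal charges on N1 and S7 are gone.

Barriers from the separated molecules, in electronic energy, in the gas phase, on geometries optimised at B3LYP-D3(BJ)/def2-SVP. This step's barrier is 12.3 kcal/mol at M06-2X/def2-TZVP and 10.1 kcal/mol at ωB97M-V/def2-TZVP: it moves by -2.2 kcal/mol. Eight of ten of the 453 steps of its class computed alike show a move between -2.0 kcal/mol and -0.9 kcal/mol, with a median of -1.4 kcal/mol: this step lies under the lower end of that span. For a next step of this class computed alike: add the class's median to the barrier at M06-2X/def2-TZVP and allow for 0.6 kcal/mol: so near the sum came to the barrier at ωB97M-V/def2-TZVP in eight of ten or more of these steps. For this step the sum did not come within the allowance: 10.9 kcal/mol, 0.8 kcal/mol from its barrier at ωB97M-V/def2-TZVP.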